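In `C[N-:4][N+:2]#[C:9]c1c(F)c(F)c(F)c(F)c1F.COC(=O)[C:6]#[N:8]>>COC(=O)[c:6]1[n:4](C)[n:2][c:9](-c2c(F)c(F)c(F)c(F)c2F)[n:8]1` the neighbours of each reacting atom can be read off the drawing. C9 carries the pentafluorophenyl ring and is triply bonded to N2. N2 bears the formal positive charge and is joined to N4, which bears the formal negative charge and a methyl group. In the other molecule, C6 carries the methyl ester group and is triply bonded to N8, a terminal nitrogen with no substituent. As drawn, from left to right, this step is a 1,3-dipolar cycloaddition of a nitrile imine to a cyano group. Two bonds form, C9-N8 and N4-C6, and they close a five-membered ring of C6, N4, N2, C9 and N8. The product keeps the ester group on C6, the methyl group on N4 and the pentafluorophenyl ring on C9. C9-N2 and N8-C6, both drawn triple on the left, are ring bonds on the right.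

The saddle point and the minima on both sides were optimised at B3LYP-D3(BJ)/def2-SVP in gas phase, and at the saddle point the reacting atoms form a ring of five atoms. These structures are kept for two further levels, M06-2X/def2-TZVP and ωB97X-D/def2-TZVP, each a single point on them. What does each of these levels do to the barrier, how high is the barrier at each, and what does the reaction energy come to? Unless something else is named, an energy here is an electronic energy at B3LYP-D3(BJ)/def2-SVP in the gas phase and a barrier is counted from the separated molecules. The single points are taken one at a time. In electronic energy in the gas phase, the change from B3LYP-D3(BJ)/def2-SVP to M06-2X/def2-TZVP//B3LYP-D3(BJ)/def2-SVP raises the barrier, counted from the separated molecules, by 5.4 kcal/mol. With the other single point, in electronic energy in the gas phase, the change from B3LYP-D3(BJ)/def2-SVP to ωB97X-D/def2-TZVP//B3LYP-D3(BJ)/def2-SVP raises the barrier, counted from the separated molecules, by 6.0 kcal/mol.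

Now the barriers themselves, with the geometry's own level at the head. Keeping the structures of the saddle point and of the minima on both sides as B3LYP-D3(BJ)/def2-SVP gave them, the barrier in electronic energy above the separated molecules in the gas phase is 1.5 kcal/mol at B3LYP-D3(BJ)/def2-SVP, 6.9 kcal/mol at M06-2X/def2-TZVP and 7.5 kcal/mol at ωB97X-D/def2-TZVP. What stands on the reactant side of the saddle point? The minimum there is a complex of the two partners. Out of it, the step has an 11.3 kcal/mol barrier above the complex of the two partners, in electronic energy at B3LYP-D3(BJ)/def2-SVP in the gas phase. Counted from the complex of the two partners the barrier in electronic energy at B3LYP-D3(BJ)/def2-SVP in the gas phase is 9.8 kcal/mol higher than counted from the separated molecules. Keep basis-set superposition in mind: with a double-zeta basis, partners that sit close use each other's basis functions, so the complex and the saddle point both come out a few kcal/mol too low relative to the separated molecules.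

Now the reaction energies, in the same order of levels. For the step as a whole, the calculation gives a -90.4 kcal/mol reaction energy between the separate, relaxed molecules of the two sides, in electronic energy at B3LYP-D3(BJ)/def2-SVP in the gas phase. The first single point comes to a -91.2 kcal/mol reaction energy between the separate, relaxed molecules of the two sides, in electronic energy at M06-2X/def2-TZVP//B3LYP-D3(BJ)/def2-SVP in the gas phase. The second single point yields a -91.7 kcal/mol reaction energy between the separate, relaxed molecules of the two sides, in electronic energy at ωB97X-D/def2-TZVP//B3LYP-D3(BJ)/def2-SVP in the gas phase.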